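Start from the drawing: `O=C[C:1]([CH:9]=[CH2:5])=[CH2:8].Fc1cc(F)cc(C[CH:3]=[O:6])c1>>O=C[C:1]1=[CH:9][CH2:5][O:6][C@@H:3](Cc2cc(F)cc(F)c2)[CH2:8]1`. C1 carries the formyl group, and it also carries the methylene end C8 and the vinyl arm C9-C5. The partner is an aldehyde. C3 is its carbonyl carbon, double-bonded to O6, and C3 carries a methylene group that leads on to a benzene ring with two fluorines. Across the arrow, C8-C3 forms and C5-O6 forms. C3-O6 drops to a single bond, C8-C1 drops to a single bond, C9-C5 drops to a single bond, and C1-C9 rises to a double bond. The formyl group stays on C1. The product is a ring of six atoms with one oxygen in it.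

As drawn, from left to right, this step is a hetero-Diels-Alder reaction of a diene with a heterodienophile.

The transition state in the calculation is exo, and its reacting atoms form a ring of six atoms. A chemist asks how high this step is, and one saddle point carries several answers. Which kind of energy is being quoted? How far apart do the numbers lie when the kind of energy or the method is swapped?

The level is ωB97M-V/def2-TZVP//B3LYP-D3(BJ)/def2-SVP in the gas phase, the energies are given in electronic energy and a barrier is counted from the separated molecules, unless something else is named. The bare electronic energy gives this step a barrier that comes to 23.1 kcal/mol in electronic energy above the separated molecules at ωB97M-V/def2-TZVP//B3LYP-D3(BJ)/def2-SVP in the gas phase. The first correction brings a barrier that comes to 25.1 kcal/mol in electronic energy with zero-point energy above the separated molecules at ωB97M-V/def2-TZVP//B3LYP-D3(BJ)/def2-SVP in the gas phase. The next one brings a barrier that comes to 24.2 kcal/mol in enthalpy above the separated molecules at ωB97M-V/def2-TZVP//B3LYP-D3(BJ)/def2-SVP in the gas phase. Then comes a barrier that comes to 39.1 kcal/mol in free energy (harmonic, 1 atm) above the separated molecules at ωB97M-V/def2-TZVP//B3LYP-D3(BJ)/def2-SVP in the gas phase.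

The treatment of low modes after Grimme gives each vibration an entropy between that of a harmonic oscillator and that of a free rotor, closer to the rotor the softer the vibration, and it leaves zero-point energy and enthalpy harmonic. With that treatment the step shows a barrier that comes to 39.9 kcal/mol in free energy (low modes after Grimme, 1 atm) above the separated molecules at ωB97M-V/def2-TZVP//B3LYP-D3(BJ)/def2-SVP in the gas phase. The standard state is the last switch, and the harmonic route then gives a barrier that comes to 37.2 kcal/mol in free energy (harmonic, 1 M) above the separated molecules at ωB97M-V/def2-TZVP//B3LYP-D3(BJ)/def2-SVP in the gas phase. The low-mode route on that same standard state gives a barrier that comes to 38.0 kcal/mol in free energy (low modes after Grimme, 1 M) above the separated molecules at ωB97M-V/def2-TZVP//B3LYP-D3(BJ)/def2-SVP in the gas phase.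

Now hold the structures still and swap the method. One set of structures, the saddle point and the minima on both sides as optimised at B3LYP-D3(BJ)/def2-SVP, gives a barrier in electronic energy above the separated molecules in the gas phase of 17.0 kcal/mol at B3LYP-D3(BJ)/def2-SVP, 25.2 kcal/mol at B3LYP/6-31G(d), 21.5 kcal/mol at M06-2X/6-311+G(d,p), 19.3 kcal/mol at M06-2X/6-31G(d) and 23.1 kcal/mol at ωB97M-V/def2-TZVP. Each method can also be set against the one that made the geometries. With B3LYP-D3(BJ)/def2-SVP as the reference, M06-2X/6-31G(d)//B3LYP-D3(BJ)/def2-SVP gives a barrier, counted from the separated molecules, that is 2.3 kcal/mol higher, in electronic energy in the gas phase. Next, with B3LYP-D3(BJ)/def2-SVP as the reference, M06-2X/6-311+G(d,p)//B3LYP-D3(BJ)/def2-SVP gives a barrier, counted from the separated molecules, that is 4.5 kcal/mol higher, in electronic energy in the gas phase. Last, with B3LYP-D3(BJ)/def2-SVP as the reference, B3LYP/6-31G(d)//B3LYP-D3(BJ)/def2-SVP gives a barrier, counted from the separated molecules, that is 8.2 kcal/mol higher, in electronic energy in the gas phase.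

The step ends with a reaction energy of -26.8 kcal/mol in electronic energy between the minima at the two ends of the path at ωB97M-V/def2-TZVP//B3LYP-D3(BJ)/def2-SVP in the gas phase. The ring product also comes with a reaction energy of -24.6 kcal/mol in electronic energy between the minima at the two ends of the path at B3LYP-D3(BJ)/def2-SVP in the gas phase.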